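The groups around the reacting atoms can be read off the drawn reaction, `O=C(N[C@@H](CS)[C@](OCC(F)(F)F)([O-:4])[NH+:6]1CCCC1)[C@@H]1Cc2ccccc2CN1.c1cc[nH:2][c:8](=[O:3])c1>>O=C(N[C@@H](CS)[C@](OCC(F)(F)F)([OH:4])[N:6]1CCCC1)[C@@H]1Cc2ccccc2CN1.c1cc[n:2][c:8]([OH:3])c1`. In the substrate, O4 bears a formal negative charge and N6 a formal positive charge, and both are attached to one tetrahedral carbon that also carries a trifluoroethoxy group. The neighbouring carbon carries a thiol-bearing methylene group and an amide nitrogen. N6 belongs to a pyrrolidine ring and holds H6. In the pyridone, N2 holds H2 and is bonded to C8, the ring carbon double-bonded to O3. Two bonds form, O4-H2 and H6-O3, and two break, N6-H6 and N2-H2, while O3-C8 turns into a single bond. The pyridone gives up H2 from N2 and receives H6 at O3; the substrate receives H2 at O4 and gives up H6 from N6. In the products, O4 and N6 carry no formal charge, and O3 is a hydroxyl oxygen on the pyridine ring. What happens here is a proton relay through 2-pyridone that turns a zwitterionic tetrahedral adduct into the neutral one.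

Two measures describe the transition state, lengths and bond orders; Wiberg bond orders are those of GFN2-xTB. How do the two hydrogens compare there: does H2 lie closer to O4 than to N2, and does H6 lie closer to O3 than to N6? The reference for the new bonds is O4-H2 measuring 1.00 Å at the end of the path and H6-O3 measuring 1.00 Å at the path's end. O4-H2 in the transition state, 1.13 Å, is shorter than H6-O3, 1.35 Å. The reference for the breaking bonds is N6-H6 measuring 1.05 Å at the reactant end and N2-H2 measuring 1.05 Å at the path's reactant end. N2-H2 at the saddle point, 1.38 Å, is longer than N6-H6, 1.16 Å. What do the bond orders say of the same four bonds? On the forming side, the calculation returns a bond order of 0.53 for O4-H2 at the transition state and a bond order of 0.30 for H6-O3. On the breaking side stand a bond order of 0.58 for N6-H6 and a bond order of 0.34 for N2-H2. The carbonyl carbon and its oxygen, drawn double in the pyridone, show a bond order of 1.33 for O3-C8.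

How large is the barrier, and what is the reaction energy? Behind both geometries and energies stands a neural network potential, OrbMol v2. The measure is gas-phase free energy (298 K, 1 atm, Grimme's treatment of low modes), from the minimum at the start of the path, except where stated; in that minimum the molecules lie together as a single complex. The step costs a 2.2 kcal/mol barrier. It closes with a reaction energy of 0.1 kcal/mol between the minima at either end, the products staying together as one complex. The path began from one starting conformer. The potential aims to copy ωB97M-V/def2-TZVPD. The energy of the saddle point was lowered by three tenths of a kcal/mol, to agree with DFT on steps of this kind.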